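Start with what sits on the reacting atoms in this drawing, and read it with me: `[CH:8]#[N+:6][NH-:3].CCOC(=O)/[CH:2]=[CH:7]/C>>CCOC(=O)[C@@H:2]1[NH:3][N:6]=[CH:8][C@H:7]1C`. As drawn, from left to right, this step is a 1,3-dipolar cycloaddition of a nitrile imine to an alkene.

What do you have on the left? Take `[CH:8]#[N+:6][NH-:3]`. It is a chain of three atoms: C8, N6 and N3. C8 is a terminal carbon bearing one hydrogen, tied to N6 by a triple bond. N6 carries the formal positive charge and bears no hydrogen. N3 carries the formal negative charge and bears one hydrogen. Those two hydrogens are all that the ends of this chain carry.

Now `CCOC(=O)/[CH:2]=[CH:7]/C`. Which groups flank its double bond? C2 bears the ethyl ester group and one hydrogen, and C7 bears a methyl group and one hydrogen. The drawing puts the ester group and the methyl group on opposite sides of the C7-C2 double bond.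

Which bonds must change? Two new bonds form: C8-C7 joins the carbon end of the chain to the methyl-bearing alkene carbon, and N3-C2 joins the nitrogen end to the ester-bearing carbon. C7-C2 drops to a single bond. C8-N6, a triple bond on the left, is a double bond on the right.

What is new in `CCOC(=O)[C@@H:2]1[NH:3][N:6]=[CH:8][C@H:7]1C`? It has a five-membered ring of C2, N3, N6, C8 and C7, and it carries no formal charges. C2 now bears the ester group, and C7 the methyl group, and both are stereocentres as drawn.

Geometries from B3LYP-D3(BJ)/def2-SVP; on them electronic energies in the gas phase, barriers from the separated molecules. This step's barrier is 9.1 kcal/mol at B3LYP/def2-SVP and 2.3 kcal/mol at B3LYP-D3(BJ)/def2-SVP: it moves by -6.8 kcal/mol. That move has a median of -6.6 kcal/mol in its class (173 steps computed alike) and runs from -7.9 kcal/mol to -5.7 kcal/mol in eight of ten: this step lies inside that span. What to allow for on a next step of this class computed alike: 1.3 kcal/mol around the barrier at B3LYP/def2-SVP with the class's median added, as in eight of ten or more of these steps. For this step too the sum came within the allowance: 2.5 kcal/mol, 0.2 kcal/mol from its barrier at B3LYP-D3(BJ)/def2-SVP.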